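`c1cc2c([C@H]([N:9](C)CC2)CCc2c[nH]c3c2cc(OC)cc3)cc1.[Br:5][CH2:6]C=C`

Two bonds are at stake, N9-C6 and C6-Br5, when I read this step: `c1cc2c([C@H]([N:9](C)CC2)CCc2c[nH]c3c2cc(OC)cc3)cc1.[Br:5][CH2:6]C=C>>C=C[CH2:6][N@@+:9]1(C)CCc2ccccc2[C@H]1CCc1c[nH]c2ccc(OC)cc12.[Br-:5]`. N9-C6 forms and C6-Br5 breaks. In the substrate N9 carries three carbons: its methyl group and two ring carbons. In the product it carries a fourth carbon, C6 of the allyl group, and a formal positive charge, and Br5 stands alone as bromide. What happens here is a halide displacement at carbon by a tertiary amine.

As a synthetic chemist I want one number for this step, but one saddle point can be quoted as several. Which number goes in my notebook? Does it depend on the kind of energy? Does it depend on where the count begins?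

A convention comes before any figure: the scale is gas-phase electronic energy, from the isolated molecules, unless noted. Both geometries and energies stem from the neural network potential OrbMol v2. On that footing, this reaction bears a 16.1 kcal/mol barrier above the separated molecules, in electronic energy. The path was followed from a single starting conformer.

Now for the next kind of energy on the menu of a working chemist. Treating low modes after Grimme gives each vibration an entropy between that of a harmonic oscillator and that of a free rotor, closer to the rotor the softer the vibration, while zero-point energy and enthalpy stay harmonic. With that treatment in place, free energy (298 K, 1 atm, low modes after Grimme) in place of electronic energy raises the barrier measured from the isolated molecules by 14.9 kcal/mol. The figure for the same saddle point now reads a 31.0 kcal/mol barrier above the separate molecules, in free energy.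

From where is the barrier counted? Two partners offer two zeros: the separated molecules, or the pair that they form. Taking the pair as zero, the calculation arrives at a 24.6 kcal/mol barrier above the partners' complex, in electronic energy. From the two partners' complex the electronic barrier is 8.5 kcal/mol higher than from the isolated molecules. The same zero also carries a 26.3 kcal/mol barrier above the two partners' complex, in free energy. The potential approximates ωB97M-V/def2-TZVPD.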